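`O=[S@:3](c1c(F)c(F)c(F)c(F)c1F)[O:9][CH2:8][C:4](Cl)=[CH2:5]`

Both reactions start from the same chain and undergo the same bond changes. S3 carries one doubly bound oxygen and a single bond to O9; O9 is bound to the methylene carbon C8; C8 is bound to C4, which bears the chlorine; and C4 is doubly bound to the terminal methylene carbon C5. The pentafluorophenyl member is drawn as `O=[S@:3](c1c(F)c(F)c(F)c(F)c1F)[O:9][CH2:8][C:4](Cl)=[CH2:5]>>O=[S:3](c1c(F)c(F)c(F)c(F)c1F)([CH2:5][C:4](Cl)=[CH2:8])=[O:9]`. C5-S3 forms and C8-O9 breaks in the same step, and the reacting atoms form a ring of five atoms at the transition state. In the drawn product, C4-C8 rises to a double bond, C5-C4 drops to a single bond and O9-S3 rises to a double bond.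

One thing is exchanged: the aryl group on S3. The other member carries a 4-nitrophenyl group there, as in `[CH2:5]=[C:4](Cl)[CH2:8][O:9][S@@:3](=O)c1ccc([N+](=O)[O-])cc1`. The varied group is bound directly to S3, an atom that gains a bond in this step; the group itself stands outside the ring of reacting atoms. What does this exchange do to the barrier? And what happens to the bonds and charges at the transition state?

Here the level is ωB97M-V/def2-TZVP//B3LYP-D3(BJ)/def2-SVP in the gas phase, energies are told in electronic energy and a barrier is measured from the reactant at its lowest located minimum, save where something else is named. Across the pair, from the 4-nitrophenyl member to the pentafluorophenyl member the barrier in electronic energy above the reactant at its lowest located minimum at ωB97M-V/def2-TZVP//B3LYP-D3(BJ)/def2-SVP in the gas phase goes up by 2.2 kcal/mol, from 37.2 kcal/mol to 39.4 kcal/mol.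

Attention now moves to the transition state of each member. The bond orders are of Wiberg's kind, in the IAO basis and the charges are IAO charges, at B3LYP-D3(BJ)/def2-SVP. S3 bears the varied group, and C5-S3 is the bond that ends on it. The next bond to ask about is C8-O9, which ends on O9, the neighbour of S3. What lengths do these two bonds have at the transition state, and what charges sit on C5, C8, O9 and S3? In the calculation, the two members are about the same in the C5-S3 distance, the C8-O9 distance, the charge on C5, the charge on C8, the charge on O9 and the charge on S3, all at the transition state.

Which of the two bonds has come further in each member? At the transition state of the pentafluorophenyl member, C8-O9 is further along than C5-S3, and at the transition state of the 4-nitrophenyl member, C8-O9 is further along than C5-S3. And where does the saddle point stand along the path? The transition state is central in both members.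

The pentafluorophenyl product, `[CH2:8]=[C:4](Cl)[CH2:5][S:3](=O)(=[O:9])c1c(F)c(F)c(F)c(F)c1F`, has S3 doubly bound to both oxygens and singly bound to C5, with C4, still bearing the chlorine, doubly bound to C8. Where does each step end in energy? The reaction energy in electronic energy between the reactant and the product, each at its lowest located minimum at ωB97M-V/def2-TZVP//B3LYP-D3(BJ)/def2-SVP in the gas phase for the 4-nitrophenyl member, -9.7 kcal/mol, is lower than that for the pentafluorophenyl member, -7.1 kcal/mol.

The method behind the optimised structures carries its own pair of barriers, and there the barrier in electronic energy above the reactant at its lowest located minimum at B3LYP-D3(BJ)/def2-SVP in the gas phase for the pentafluorophenyl member, 40.6 kcal/mol, is higher than that for the 4-nitrophenyl member, 36.3 kcal/mol.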